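`CC(C)(C)O[C:8]([O:6][CH2:3][CH:4]=[CH2:2])=[CH2:9]`

Notes to self. The ring to keep in view has six atoms, C9, C8, O6, C3, C4 and C2, and at the transition state it is a boat. In the drawn reactant, `CC(C)(C)O[C:8]([O:6][CH2:3][CH:4]=[CH2:2])=[CH2:9]`, plain form `C=CCOC(=C)OC(C)(C)C`, these six atoms are still an open chain. Walking along it: C9 is a methylene end, double-bonded to C8. C8 carries two oxygens, O6 of the chain and the oxygen of a tert-butoxy group. O6 links on to C3, a methylene carbon. C3 is bonded to C4, a carbon with one hydrogen, and C4 is double-bonded to C2, the other methylene end. The tert-butoxy group on C8 is the one substituent on the chain; every other position carries hydrogen or, in the case of O6, nothing at all.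

Now the changes. The two ends of the chain meet: C9-C2 forms. At the opposite side of the ring, O6-C3 breaks. The other four bonds of the ring shift: C8-O6 rises to a double bond, C3-C4 rises to a double bond, C9-C8 drops to a single bond and C4-C2 drops to a single bond. All six changes belong to the same step.

The product is `CC(C)(C)O[C:8](=[O:6])[CH2:9][CH2:2][CH:4]=[CH2:3]`, plain form `C=CCCC(=O)OC(C)(C)C`, a tert-butyl ester. Its unbranched carbon chain runs C8, C9, C2, C4, C3. C8 is now the carbonyl carbon, with O6 as the carbonyl oxygen, and the tert-butoxy group is still on C8, now as the second oxygen of the ester group. C9 and C2 are two methylene carbons in a row, and C3 is the methylene end of the double bond to C4. The reactant has two carbon-carbon double bonds; the product has one of these and one carbon-oxygen double bond.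

A card of this reaction's class is counted over 45 reactions that we have computed ourselves, each with a path that joins its two ends; each is, as drawn, a Claisen-type [3,3]-sigmatropic rearrangement of an allyl vinyl or allyl aryl ether, sulfide or amine; all of them are computed here along the path that passes through a boat-shaped saddle point, and start from an allyl vinyl ether with at most one group, at position 2. The level is ωB97M-V/def2-TZVP//B3LYP-D3(BJ)/def2-SVP in the gas phase, the energies are electronic, and a barrier counts from the minimum at the reactant end of the path. Eight of ten barriers of the card lie between 26.7 kcal/mol and 35.8 kcal/mol; the median is 33.2 kcal/mol. The card's test on itself: each member is left out in turn and given the median of the others; the mean absolute error is 2.0 kcal/mol, and 62% of the estimates lie within two kcal/mol. The card's estimate for this reaction, made without it, comes to 33.2 kcal/mol. Calculated, the barrier is 26.6 kcal/mol. Among the card's barriers this one lies at the lower edge of the span that holds eight of ten. At 6.6 kcal/mol too high, the estimate's miss is larger than the card's mean error of 2.0 kcal/mol. At the saddle point, for C9-C2 the card's middle eight tenths run from 2.39 Å to 2.53 Å, the card's estimate is 2.40 Å, the calculated length 2.53 Å; for O6-C3 the card's middle eight tenths run from 1.92 Å to 1.97 Å, the card's estimate is 1.94 Å, the calculated length 1.88 Å. By how far its bonds have changed, this is an early transition state.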